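Look at the reactant with me, `C[Si](C)(C)O[CH2:3][C:2](=O)[N:4]=[N+:6]=[N-:5]`, and start with the groups that sit on or next to the reacting atoms. What does C2 carry? It is a carbonyl carbon, with a doubly bonded oxygen, C3 on one side and N4 on the other. And C3? It is a methylene carbon with two hydrogens, bonded to C2 and to an ether oxygen, and that oxygen carries a silicon with three methyl groups. You can call the whole substituent on C2 a trimethylsilyloxymethyl group. N4 opens a chain of three nitrogens, N4, N6 and N5, drawn with a double bond from N4 to N6, a double bond from N6 to N5, a formal positive charge on N6 and a formal negative charge on N5. That chain is the azide group, and with C2 attached you have an acyl azide. The silicon stands two bonds from C3, and its bond to oxygen appears unchanged on both sides.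

Now the whole step as drawn: `C[Si](C)(C)O[CH2:3][C:2](=O)[N:4]=[N+:6]=[N-:5]>>C[Si](C)(C)O[CH2:3][N:4]=[C:2]=O.[N:6]#[N:5]`. As drawn, from left to right, this step is a Curtius rearrangement.

What has to change? Compare the two sides atom by atom. On the right C3 is bonded to N4, so C3-N4 forms. C3 has parted from C2, so C3-C2 breaks. What does the methylene carbon take with it? Its two hydrogens and its oxygen with the silyl group, all intact. N4 has parted from N6, so N4-N6 breaks, and that frees N6 and N5 as molecular nitrogen, `[N:6]#[N:5]`. That makes one new bond and two broken ones. Two other bonds change order: C2-N4 rises to a double bond, and N6-N5 rises to a triple bond. C2 keeps its oxygen and now stands between that oxygen and N4 with double bonds on both sides, which is the isocyanate group of the product `C[Si](C)(C)O[CH2:3][N:4]=[C:2]=O`. The formal charges on N6 and N5 are gone from the right-hand side. Where does N4 end up? It is bonded to C3 and to C2. And C3 now has N4 where C2 stood, with the same ether oxygen beside it. The calculation followed the path of this step from the saddle point down to both ends. How far along that path do the forming and breaking bonds stand at the saddle point, and where does that place this step among its like?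

Counted from the minimum at the reactant end of the path, the energies are electronic, at B3LYP-D3(BJ)/def2-SVP in the gas phase; how far a bond has come is measured by the share made of its change in Wiberg bond order from end to end of the path. The step has a barrier of 33.6 kcal/mol and a reaction energy of -50.1 kcal/mol. The saddle point has C3-N4 at 2.25 Å (bond order 0.12), C3-C2 at 1.62 Å (bond order 0.75) and N4-N6 at 1.75 Å (bond order 0.53). 32%: so far, on the mean, the three forming and breaking bonds have come at the saddle point; over 165 steps of the class, computed alike, the median is 35%, and the middle eight tenths run from 33% to 36%: this step lies at the lower edge of that span, within a point of its end. Of these steps the half with a reaction energy of -47.7 kcal/mol or under has its saddle points at a median of 35%, the other half at 35%: within a point of each other: in this class the two halves do not part; this step is of the more downhill half. Three classes, computed alike and ordered by their median reaction energies, each with that median and, behind it, the median of how far the bonds have come at its saddle points: this step's own class, 165 steps: -47.7 kcal/mol, 35%; 162 steps of the kind a [3,3]-sigmatropic rearrangement of an allylic cyanate or thiocyanate to an isocyanate or isothiocyanate: -29.8 kcal/mol, 38%; 73 steps of the kind a 1,5-shift of an acyl group between the two oxygens of an enol ester of a 1,3-dicarbonyl compound: +0.3 kcal/mol, 50%. In this step's class the bonds have come within 2 points of the class's median in eight of ten or more of the steps: so much to allow for on a next step of the class. For steps of this kind the more reliable ωB97M-V/def2-TZVP puts the reaction energy about 8 kcal/mol lower than B3LYP-D3(BJ)/def2-SVP does, which would make it about -58 kcal/mol for this step. ωB97M-V/def2-TZVP also gives this step a barrier of 27.6 kcal/mol. At ωB97M-V/def2-TZVP the median reaction energy for this step's class would be about -56 kcal/mol in place of -47.7 kcal/mol.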